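`CC(C)c1cc[n:3]cc1.[CH2:2]1[O:6][O:9]1`

Let us start with what stands around the atoms that react. One partner is a pyridine whose ring nitrogen, N3, carries no substituent and has on each side a ring carbon bearing a hydrogen. The isopropyl group stands on the ring carbon opposite N3. The other partner is a three-membered ring of one methylene carbon and two oxygens. On the board we write `CC(C)c1cc[n:3]cc1.[CH2:2]1[O:6][O:9]1>>CC(C)c1cc[n+:3]([O-:6])cc1.[CH2:2]=[O:9]`. As drawn, from left to right, this step is an oxidation of a pyridine at nitrogen to its N-oxide by a dioxirane.

Now we read the bonds off the drawing. C2 is the methylene carbon, and O6 and O9 are its two oxygens. N3-O6 forms. O6-O9 breaks, O6-C2 breaks, and O9-C2 rises to a double bond. O6 ends up on the pyridine nitrogen in `CC(C)c1cc[n+]([O-])cc1`, and C2 leaves with O9 in `C=O`.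

The saddle point and the minima on both sides were optimised at B3LYP-D3(BJ)/def2-SVP, and every other level we take up is a single point on those geometries. Two questions stand open on the board. How high is the barrier at the level that gave the geometries? And how far does that number differ from level to level?

Energies are given in electronic energy at B3LYP-D3(BJ)/def2-SVP in the gas phase and a barrier is counted from the separated molecules, unless something else is named. The calculation gives a barrier that comes to 9.1 kcal/mol above the separated molecules, in electronic energy at B3LYP-D3(BJ)/def2-SVP in the gas phase. From end to end, the step comes out with a reaction energy that comes to -34.1 kcal/mol between the separate, relaxed molecules of the two sides, in electronic energy at B3LYP-D3(BJ)/def2-SVP in the gas phase.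

We change only the basis set to begin with. On those geometries we get a barrier that comes to 9.2 kcal/mol above the separated molecules, in electronic energy at B3LYP-D3(BJ)/6-31G(d)//B3LYP-D3(BJ)/def2-SVP in the gas phase. For the step from end to end we have a reaction energy that comes to -29.8 kcal/mol between the separate, relaxed molecules of the two sides, in electronic energy at B3LYP-D3(BJ)/6-31G(d)//B3LYP-D3(BJ)/def2-SVP in the gas phase. In electronic energy in the gas phase, the change from B3LYP-D3(BJ)/def2-SVP to B3LYP-D3(BJ)/6-31G(d)//B3LYP-D3(BJ)/def2-SVP moves the barrier, counted from the separated molecules, by 0.1 kcal/mol: the two values count as about the same.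

Now we take a second functional, with the basis set we began from. On the same geometries we now get a barrier that comes to 17.8 kcal/mol above the separated molecules, in electronic energy at ωB97X-D/def2-SVP//B3LYP-D3(BJ)/def2-SVP in the gas phase. The step from end to end has a reaction energy that comes to -31.5 kcal/mol between the separate, relaxed molecules of the two sides, in electronic energy at ωB97X-D/def2-SVP//B3LYP-D3(BJ)/def2-SVP in the gas phase. In electronic energy in the gas phase, the change from B3LYP-D3(BJ)/def2-SVP to ωB97X-D/def2-SVP//B3LYP-D3(BJ)/def2-SVP raises the barrier, counted from the separated molecules, by 8.7 kcal/mol.

We stay with that functional and take another basis set. The saddle point now stands at a barrier that comes to 14.9 kcal/mol above the separated molecules, in electronic energy at ωB97X-D/6-311+G(d,p)//B3LYP-D3(BJ)/def2-SVP in the gas phase. Across the step we find a reaction energy that comes to -31.8 kcal/mol between the separate, relaxed molecules of the two sides, in electronic energy at ωB97X-D/6-311+G(d,p)//B3LYP-D3(BJ)/def2-SVP in the gas phase. In electronic energy in the gas phase, the change from B3LYP-D3(BJ)/def2-SVP to ωB97X-D/6-311+G(d,p)//B3LYP-D3(BJ)/def2-SVP raises the barrier, counted from the separated molecules, by 5.8 kcal/mol.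

One functional remains, with a basis set of its own. On the board goes a barrier that comes to 23.0 kcal/mol above the separated molecules, in electronic energy at M06-2X/def2-TZVP//B3LYP-D3(BJ)/def2-SVP in the gas phase. Beside it we write a reaction energy that comes to -26.6 kcal/mol between the separate, relaxed molecules of the two sides, in electronic energy at M06-2X/def2-TZVP//B3LYP-D3(BJ)/def2-SVP in the gas phase. In electronic energy in the gas phase, the change from B3LYP-D3(BJ)/def2-SVP to M06-2X/def2-TZVP//B3LYP-D3(BJ)/def2-SVP raises the barrier, counted from the separated molecules, by 13.9 kcal/mol. Outside that comparison, ωB97M-V/def2-TZVP, which benchmarks usually find more accurate, gives this step a barrier of 19.6 kcal/mol and a reaction energy of -27.0 kcal/mol on the same geometries.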